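In `FC(F)(F)[C:4]([CH:8]=[CH2:2])=[O:7].CCO[CH:9]=[CH2:6]>>CCO[C@H:9]1[CH2:2][CH:8]=[C:4](C(F)(F)F)[O:7][CH2:6]1`, the bonds to be made are C2-C9 and O7-C6, and no bond is broken outright: the other changes are changes of order along the chain C2, C8, C4, O7 and between C9 and C6. As drawn, from left to right, this step is a hetero-Diels-Alder reaction of a heterodiene with an alkene. The heterodiene is `[CH2:2]=[CH:8][C:4](=[O:7])C(F)(F)F`, a vinyl ketone. O7 is doubly bonded to the carbonyl carbon C4, C4 carries the trifluoromethyl group and is singly bonded to C8, and C8, which bears one hydrogen, is doubly bonded to the terminal methylene carbon C2. The alkene is `[CH2:6]=[CH:9]OCC`, ethyl vinyl ether. Its double bond joins C9, which bears one hydrogen and the ethoxy oxygen, to the terminal methylene carbon C6. The two ends of the heterodiene, C2 and O7, are the atoms that meet the alkene: C2 bonds to C9, the carbon with the ethoxy group, and O7 bonds to C6, the methylene end. Within the heterodiene, C2-C8 drops to a single bond, C8-C4 rises to a double bond and C4-O7 drops to a single bond. In the alkene, C9-C6 drops to a single bond. The transition state is exo, with the reacting atoms in a ring of six atoms. The product, `CCO[C@H:9]1[CH2:2][CH:8]=[C:4](C(F)(F)F)[O:7][CH2:6]1`, holds a new six-membered ring of five carbons and O7. In it C4 bears the trifluoromethyl group beside the ring oxygen, C9 is a stereocentre bearing the ethoxy group and a hydrogen, and C2 and C6 are methylene carbons, with C6 between O7 and C9. On geometries from B3LYP-D3(BJ)/def2-SVP throughout: electronic energies in the gas phase, with barriers from the separated molecules. From B3LYP/def2-SVP to B3LYP-D3(BJ)/def2-SVP this step's barrier goes from 28.9 kcal/mol to 20.4 kcal/mol: by -8.5 kcal/mol. That move has a median of -7.4 kcal/mol in its class (153 steps computed alike) and runs from -8.5 kcal/mol to -6.5 kcal/mol in eight of ten: this step lies at the lower edge of that span. For a next step of this class computed alike: add the class's median to the barrier at B3LYP/def2-SVP and allow for 1.1 kcal/mol: so near the sum came to the barrier at B3LYP-D3(BJ)/def2-SVP in eight of ten or more of these steps. This step's own sum, 21.5 kcal/mol, misses its barrier at B3LYP-D3(BJ)/def2-SVP by 1.1 kcal/mol: within the allowance.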